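Bonds to make and break in `C[Si](C)(C)[C@@H:2]1[C:3](=O)[CH:7]=[C:8]1OC(F)(F)F>>C[Si](C)(C)/[CH:2]=[C:8](\OC(F)(F)F)[CH:7]=[C:3]=O`: C3-C2 has to break, and the drawing has none to make. This is the trifluoromethoxy member. Its reactant, `C[Si](C)(C)[C@@H:2]1[C:3](=O)[CH:7]=[C:8]1OC(F)(F)F`, holds a ring of four atoms, and what comes out is the open chain `C[Si](C)(C)/[CH:2]=[C:8](/[CH:7]=[C:3]=O)OC(F)(F)F`. Reading along that chain as drawn, C3-C7 rises to a double bond, C8-C2 rises to a double bond, and C7-C8 drops to a single bond. C3 ends up with double bonds to C7 and to oxygen.

The partner reaction is `COC[C:8]1=[CH:7][C:3](=O)[C@@H:2]1[Si](C)(C)C>>COC/[C:8]([CH:7]=[C:3]=O)=[CH:2]\[Si](C)(C)C`, the methoxymethyl member. Both members carry the trimethylsilyl group on C2 and the carbonyl at C3. The one change is the group on C8: trifluoromethoxy, attached through its oxygen, or methoxymethyl, attached through a carbon. C8 is neither end of the breaking bond. It keeps all three of its neighbours, and one of them is C2, which is an end of that bond. The varied group therefore sits one atom away from the bond that goes.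

Open questions for later me. What does swapping the group on C8 do to the barrier? How long is C3-C2 at each transition state? Where does each step end, relative to its own reactant?

Before any number, a note to self: read every energy as electronic energy at ωB97M-V/def2-TZVP on geometries from B3LYP-D3(BJ)/def2-SVP in the gas phase unless the sentence names something else, and every barrier as measured from the reactant at its lowest located minimum. In the calculation, going from the methoxymethyl member to the trifluoromethoxy member lowers the barrier in electronic energy above the reactant at its lowest located minimum at ωB97M-V/def2-TZVP//B3LYP-D3(BJ)/def2-SVP in the gas phase by 3.6 kcal/mol, from 28.9 kcal/mol to 25.3 kcal/mol.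

Now each saddle point. On where it sits along the path, the transition state is central in both members. The bond to look at there is the breaking one, between the carbonyl carbon and the ring carbon holding the silicon. For that bond, C3-C2 at the transition state of the methoxymethyl member, 2.12 Å, and that bond at the transition state of the trifluoromethoxy member, 2.13 Å, are about the same.

Then the end of the step, the open chains set against their rings. On the energy of the whole step, the reaction energy in electronic energy between the reactant and the product, each at its lowest located minimum at ωB97M-V/def2-TZVP//B3LYP-D3(BJ)/def2-SVP in the gas phase for the methoxymethyl member, -2.2 kcal/mol, is lower than that for the trifluoromethoxy member, 0.5 kcal/mol.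

One more check: how does the pair look at the geometry's own level? The barrier in electronic energy above the reactant at its lowest located minimum at B3LYP-D3(BJ)/def2-SVP in the gas phase for the methoxymethyl member, 26.0 kcal/mol, is higher than that for the trifluoromethoxy member, 21.8 kcal/mol.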